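`C[C:8]#[C:3]C.CCC[S:9][OH:5]>>CCC[S@:9](/[C:3](C)=[CH:8]/C)=[O:5]`

`C[C:8]#[C:3]C.Fc1c(F)c(F)c([S:9][OH:5])c(F)c1F>>C/[CH:8]=[C:3](\C)[S@:9](c1c(F)c(F)c(F)c(F)c1F)=[O:5]`

Each of the two reactions drawn here, read from left to right, is a syn addition of a sulfenic acid to an alkyne over five centres, giving the vinyl sulfoxide.

The single change between the two structures is the group on S9: the propyl member carries a straight chain of three carbons there, the pentafluorophenyl member a pentafluorophenyl group. That group is a six-membered carbon ring with a fluorine atom on each of five carbons; the sixth ring carbon bears the sulfur. The alkyne is the same in both members: a chain of four carbons with the triple bond C8-C3 between its two inner carbons, each of which bears a methyl group. In the sulfenic acid, S9 is bonded to the varied group and to O5, and O5 carries H5. Two bonds form, C8-H5 and C3-S9, and one breaks, O5-H5, all in the same step. The varied group sits directly on S9, an atom that takes on a new bond, and its own bond to S9 neither forms nor breaks. The products are vinyl sulfoxides. In each, S9 bears O5, the varied group and C3, and the sulfur-oxygen bond is drawn double, against single in the acid. C8-C3 is drawn as a double bond, with a methyl group on C3 and with a methyl group and the former H5 on C8.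

Both kinds of energy are computed on one set of geometries, optimised at B3LYP-D3(BJ)/def2-SVP, with the harmonic frequencies from there; no lower barrier is named where the two lie within 1.0 kcal/mol; the zero of both barriers is the separated molecules; the numbers compared are barriers at B3LYP-D3(BJ)/def2-SVP in the gas phase; zero-point-corrected means that the zero-point energy of the harmonic vibrations is added to the electronic energy. For the propyl member the barrier in electronic energy is 11.2 kcal/mol, for the pentafluorophenyl member it is 12.9 kcal/mol; the gap is 1.7 kcal/mol, and the lower barrier is the propyl member's. The propyl member comes to a barrier of 9.8 kcal/mol in the zero-point-corrected energy, the pentafluorophenyl member to one of 11.2 kcal/mol; between the two lies a gap of 1.4 kcal/mol, the propyl member being the lower. Going from electronic energy to the zero-point-corrected energy, the barrier of the propyl member moves by -1.4 kcal/mol, that of the pentafluorophenyl member by -1.7 kcal/mol; the pentafluorophenyl member's barrier less the propyl member's makes a gap of +1.7 kcal/mol before the change and of +1.4 kcal/mol after, a move of 0.3 kcal/mol. Across 208 counted pairs of 166 reactions in this class, the same change of the kind of energy moves a barrier by 1.3 kcal/mol in the median and a pair's gap by 0.2 kcal/mol, sizes without sign; eight of ten gaps move by 0.4 kcal/mol or less; the order that is called in electronic energy, in 96 pairs, stands in the zero-point-corrected energy in 91, is turned round in none and is too close to call in 5; this pair is among those counted. Where a further pair of the class comes in, the gap in the zero-point-corrected energy is estimated as the gap in electronic energy, plus or minus 0.4 kcal/mol in eight cases of ten; a barrier by itself moves by 1.3 kcal/mol in the median, at least twice as far as a gap (0.2 kcal/mol); these numbers are on the change of the kind of energy alone, not on how true the harmonic treatment is. With 0.3 kcal/mol, the move of this pair's gap lies within the allowance of 0.4 kcal/mol; the pair's order holds: the propyl member has the lower barrier in electronic energy and in the zero-point-corrected energy.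

How often such an estimate holds was counted on some computed cases of the class; for further cases it may hold less often.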